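`CC(C)CC[CH2:3][C:9](=O)[N:8]=[N+:5]=[N-:6]`

Let us start with what both reactions share. Each begins from an acyl azide and each ends as an isocyanate with dinitrogen gone. On the board we read the chain from the azide end: N8 on C9, and C9 on C3. Then we draw the changes. C3-N8 forms, C3-C9 breaks, N8-N5 breaks, C9-N8 rises to a double bond, and N5 and N6 leave as dinitrogen. Written out for the isobutyl member, that is `CC(C)CC[CH2:3][C:9](=O)[N:8]=[N+:5]=[N-:6]>>CC(C)CC[CH2:3][N:8]=[C:9]=O.[N:5]#[N:6]`.

The two differ further along the chain. In `CC(C)CC[CH2:3][C:9](=O)[N:8]=[N+:5]=[N-:6]` the carbon joined to C3 carries an isobutyl group, and in `CN(C)C(=O)C[CH2:3][C:9](=O)[N:8]=[N+:5]=[N-:6]` that carbon carries a dimethylcarbamoyl group. The group stands on a methylene carbon that changes none of its bonds, one atom away from C3.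

Two questions are open. Does a change at this position reach the barrier, and in which direction? And does it reach the bonds at the transition state?

A word on the energies: unless something else is named, an energy here is an electronic energy at ωB97M-V/def2-TZVP on geometries from B3LYP-D3(BJ)/def2-SVP in the gas phase, and a barrier is counted from the reactant at its lowest located minimum. Turning to the barrier, the calculation finds that from the dimethylcarbamoyl member to the isobutyl member the barrier in electronic energy above the reactant at its lowest located minimum at ωB97M-V/def2-TZVP//B3LYP-D3(BJ)/def2-SVP in the gas phase goes down by 3.0 kcal/mol, from 30.2 kcal/mol to 27.2 kcal/mol.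

Now we look at the saddle point of each member. The bond orders are of Wiberg's kind, in the IAO basis, at B3LYP-D3(BJ)/def2-SVP. The changed group stands closest to C3. We ask about C3-N8 and C3-C9, and then about N8-N5. How long is each bond, and what share of its change in bond order has each made? Side by side, the two members are about the same in the C3-N8 distance, the C3-C9 distance, the N8-N5 distance, the share of its change in bond order that C3-N8 has made, the share of its change in bond order that C3-C9 has made and the share of its change in bond order that N8-N5 has made, all at the transition state.

Within each member, how do these bonds stand against one another? Take the isobutyl member. N8-N5 is further along than C3-N8 at the transition state of the isobutyl member, and N8-N5 is further along than C3-C9 at the transition state of the isobutyl member. Now the dimethylcarbamoyl member. At the transition state of the dimethylcarbamoyl member, C3-N8 is less advanced than N8-N5, and N8-N5 is further along than C3-C9 at the transition state of the dimethylcarbamoyl member.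

Where on the path does the saddle point sit? The transition state is early in both members.

And where does the step end? In the calculation, the reaction energy in electronic energy between the separate, relaxed molecules of the two sides at ωB97M-V/def2-TZVP//B3LYP-D3(BJ)/def2-SVP in the gas phase for the dimethylcarbamoyl member, -51.5 kcal/mol, and that for the isobutyl member, -52.0 kcal/mol, are about the same.

We close on the level that supplied the geometries, where the barrier in electronic energy above the reactant at its lowest located minimum at B3LYP-D3(BJ)/def2-SVP in the gas phase for the dimethylcarbamoyl member, 38.7 kcal/mol, is higher than that for the isobutyl member, 35.8 kcal/mol.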